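Trace the step `COc1cc[n:6]cc1.C[CH:1](C)[Br:7]>>COc1cc[n+:6]([CH:1](C)C)cc1.[Br-:7]` along its path: in what order do the bonds change, and how high is the barrier?

One reactant is a six-membered ring with one nitrogen, and a methoxy group sits on the ring carbon opposite that nitrogen. That nitrogen is N6, and it bears no further group. C1 carries two methyl groups, one hydrogen and Br7. N6-C1 forms and C1-Br7 breaks; the drawn product has a formal positive charge on N6, and Br7 stands alone as bromide. The step drawn here, read from left to right, is a Menshutkin-type alkylation of an azine at nitrogen by an alkyl halide.

The forecaster pictured N6 attacking C1 from the side opposite Br7. The forecaster thought that the methoxy group should make N6 a better nucleophile and lower the barrier somewhat. It expected the two methyl groups on C1 to raise the barrier relative to a primary alkyl bromide. The forecaster argued that those methyl groups would also stabilise positive charge developing at C1. It reasoned that C1-Br7 would therefore change ahead of N6-C1. The ion pair was expected to lie close to the complex or somewhat above it, so the transition state should sit near the middle of the path. A single transition state with no intermediate was expected, so the displacement should run in one stage. The forecaster concluded that the secondary carbon, the methoxy group and the bromide leaving group should together set the height of the barrier.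

The level is B3LYP-D3(BJ)/ma-def2-SVP (with p functions on hydrogen) in a conductor-like polarizable continuum model of acetonitrile and the energies are given in electronic energy, unless something else is named; a barrier is counted from the complex of the two partners; the geometries were optimised in that medium too. The bond orders are of Wiberg's kind, in the IAO basis and the charges are IAO charges.

Along the path the atoms to watch are N6, C1 and Br7, and at 1% of the stretch of the path in which the bonds change the electronic energy at B3LYP-D3(BJ)/ma-def2-SVP (with p functions on hydrogen) in a conductor-like polarizable continuum model of acetonitrile is 5.8 kcal/mol above the complex of the two partners, with N6-C1 at 2.80 Å (bond order 0.02), C1-Br7 at 2.18 Å (0.81).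

Where does the transition state lie? The transition state comes at 40% of the stretch of the path in which the bonds change. The blind forecast that the transition state would be central does not hold: judged by how far the bond changes have come, the transition state is early.

How high does it stand? The climb comes out as a barrier in electronic energy above the complex of the two partners at B3LYP-D3(BJ)/ma-def2-SVP (with p functions on hydrogen) in a conductor-like polarizable continuum model of acetonitrile that comes to 13.7 kcal/mol. Beside it stands a barrier in electronic energy above the complex of the two partners at ωB97M-V/def2-TZVP//B3LYP-D3(BJ)/ma-def2-SVP (with p functions on hydrogen) in a conductor-like polarizable continuum model of acetonitrile that comes to 19.0 kcal/mol. The blind forecast of 23.0 kcal/mol for the barrier in electronic energy above the complex of the two partners at B3LYP-D3(BJ)/ma-def2-SVP (with p functions on hydrogen) in a conductor-like polarizable continuum model of acetonitrile came out 9.3 kcal/mol too high.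

Do the two bonds change together or one after the other? The blind forecast that C1-Br7 would change before N6-C1 along the path holds: along the path C1-Br7 changes before N6-C1. C1-Br7 reaches half of its change at 36% of the stretch of the path in which the bonds change, and N6-C1 reaches half of its change at 63% of that stretch. As for the shape of the path, the blind forecast that the path would run in one stage holds: along the path the bonds change in one stage.

Then comes the pair N6-C1 and C1-Br7 once more: at 74% of the stretch of the path in which the bonds change the electronic energy at B3LYP-D3(BJ)/ma-def2-SVP (with p functions on hydrogen) in a conductor-like polarizable continuum model of acetonitrile is 4.3 kcal/mol above the complex of the two partners, with N6-C1 at 1.99 Å (bond order 0.59), C1-Br7 at 2.98 Å (0.07).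

The point at 74% of that stretch is not the path's end: its energy stands 32.0 kcal/mol above the minimum at the product end of the path. The calculation gives a reaction energy of -27.7 kcal/mol in electronic energy between the minima at the two ends of the path at B3LYP-D3(BJ)/ma-def2-SVP (with p functions on hydrogen) in a conductor-like polarizable continuum model of acetonitrile. At this level the ion pair lies below the complex, lower than the forecaster expected.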